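What sits on the reacting atoms? Take the step as drawn: `C/[N:4]=[C:5](\C1OCCO1)[O:2][c:9]1ccccc1>>C[N:4]([C:5](C1OCCO1)=[O:2])[c:9]1ccccc1`. N4 carries a methyl group and a double bond to C5. C5 also bears a ring substituent, and O2 ties C5 to C9, a carbon of the phenyl ring. That substituent is a five-membered ring holding two oxygen atoms. What has to change? C9-N4 forms and C9-O2 breaks, in the same step, while O2-C5 rises to a double bond and C5-N4 drops to a single bond. The step drawn here, read from left to right, is a Chapman rearrangement.

What might one anticipate from the structures alone? The forecaster pictured the lone pair of N4 attacking C9 while C9-O2 stretched. It expected C9 to become roughly tetrahedral in a cyclic arrangement of N4, C5, O2 and C9. The forecaster judged such a geometry costly, with poor overlap. It reasoned that nothing on the phenyl ring would ease the attack. The forecaster expected the groups on C5 and N4 to change the barrier only slightly. For the energy of the whole step, the forecaster reasoned that a carbonyl would outweigh the imine it replaced. It expected strong conjugation between nitrogen and carbonyl in the tertiary amide. The forecaster assumed the new aryl link to nitrogen to be comparable in strength to the aryl link to oxygen. It concluded that the step should run clearly downhill.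

How high is the saddle point, and what is the zero? Barriers are counted from the reactant at its lowest located minimum; unless something else is named they are given in electronic energy, in the gas phase, at ωB97M-V/def2-TZVP//B3LYP-D3(BJ)/def2-SVP. For this step the calculation has a barrier in electronic energy above the reactant at its lowest located minimum at ωB97M-V/def2-TZVP//B3LYP-D3(BJ)/def2-SVP in the gas phase that comes to 42.0 kcal/mol. The blind forecast of 44.0 kcal/mol for the barrier in electronic energy above the reactant at its lowest located minimum at ωB97M-V/def2-TZVP//B3LYP-D3(BJ)/def2-SVP in the gas phase was 2.0 kcal/mol too high, which counts as a hit.

Is that bare number the one to quote? Zero-point energy comes next, with a barrier in electronic energy with zero-point energy above the reactant at its lowest located minimum at ωB97M-V/def2-TZVP//B3LYP-D3(BJ)/def2-SVP in the gas phase that comes to 40.3 kcal/mol. What of heat content? Enthalpy brings a barrier in enthalpy above the reactant at its lowest located minimum at ωB97M-V/def2-TZVP//B3LYP-D3(BJ)/def2-SVP in the gas phase that comes to 40.2 kcal/mol. For free energy the harmonic treatment yields a barrier in free energy (harmonic, 1 atm) above the reactant at its lowest located minimum at ωB97M-V/def2-TZVP//B3LYP-D3(BJ)/def2-SVP in the gas phase that comes to 41.3 kcal/mol. How much hangs on the low modes? Their treatment after Grimme yields a barrier in free energy (low modes after Grimme, 1 atm) above the reactant at its lowest located minimum at ωB97M-V/def2-TZVP//B3LYP-D3(BJ)/def2-SVP in the gas phase that comes to 40.6 kcal/mol. The standard state of a free energy of a dissolved species is the reference concentration at which that species is taken to be present. With that reference in place, the harmonic route yields a barrier in free energy (harmonic, 1 M) above the reactant at its lowest located minimum at ωB97M-V/def2-TZVP//B3LYP-D3(BJ)/def2-SVP in the gas phase that comes to 41.3 kcal/mol. The route after Grimme then yields a barrier in free energy (low modes after Grimme, 1 M) above the reactant at its lowest located minimum at ωB97M-V/def2-TZVP//B3LYP-D3(BJ)/def2-SVP in the gas phase that comes to 40.6 kcal/mol.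

Does the figure depend on the functional and basis set? Keeping the structures of the saddle point and of the minima on both sides as B3LYP-D3(BJ)/def2-SVP gave them, the barrier in electronic energy above the reactant at its lowest located minimum in the gas phase is 40.9 kcal/mol at B3LYP-D3(BJ)/def2-SVP, 40.8 kcal/mol at B3LYP/6-31G(d), 44.9 kcal/mol at M06-2X/def2-TZVP and 42.0 kcal/mol at ωB97M-V/def2-TZVP. Measured against the geometry's own level, one comparison reads plainly: going from B3LYP-D3(BJ)/def2-SVP to B3LYP/6-31G(d)//B3LYP-D3(BJ)/def2-SVP, in electronic energy in the gas phase, moves the barrier, counted from the reactant at its lowest located minimum, by 0.1 kcal/mol, which counts as about the same. The other is this: going from B3LYP-D3(BJ)/def2-SVP to M06-2X/def2-TZVP//B3LYP-D3(BJ)/def2-SVP, in electronic energy in the gas phase, raises the barrier, counted from the reactant at its lowest located minimum, by 4.0 kcal/mol.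

What do the surroundings do? Going from the gas phase to a conductor-like polarizable continuum model of acetonitrile at B3LYP-D3(BJ)/def2-SVP, in electronic energy, moves the barrier, counted from the reactant at its lowest located minimum, by 0.9 kcal/mol, which counts as about the same. Going from the gas phase to the SMD (solvation model based on density) continuum model of acetonitrile at B3LYP-D3(BJ)/def2-SVP, in electronic energy, lowers the barrier, counted from the reactant at its lowest located minimum, by 1.4 kcal/mol. Going from the gas phase to a conductor-like polarizable continuum model of toluene at B3LYP-D3(BJ)/def2-SVP, in electronic energy, moves the barrier, counted from the reactant at its lowest located minimum, by 0.5 kcal/mol, which counts as about the same.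

Where does the step lead? The step shows a reaction energy in electronic energy between the minima at the two ends of the path at ωB97M-V/def2-TZVP//B3LYP-D3(BJ)/def2-SVP in the gas phase that comes to -18.1 kcal/mol. The geometry's level shows a reaction energy in electronic energy between the minima at the two ends of the path at B3LYP-D3(BJ)/def2-SVP in the gas phase that comes to -19.6 kcal/mol. The step also has a reaction energy in electronic energy between the separate, relaxed molecules of the two sides at ωB97M-V/def2-TZVP//B3LYP-D3(BJ)/def2-SVP in the gas phase that comes to -21.5 kcal/mol. The blind forecast of -18.0 kcal/mol for the reaction energy in electronic energy between the separate, relaxed molecules of the two sides at ωB97M-V/def2-TZVP//B3LYP-D3(BJ)/def2-SVP in the gas phase was 3.5 kcal/mol too high.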